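The ring of six reacting atoms at the saddle point of `C[CH:3](NN[CH:8]=[O:7])[OH:4]>>C[C:3](NN[CH2:8][OH:7])=[O:4]` holds H3, C3, O4, H4, O7 and C8. The steps classed with this one are steps that start from one molecule, taken from two public data sets and computed anew; they share one pattern of bonds with it: a carbon-hydrogen bond forms, a hydrogen-oxygen bond forms, a carbon-hydrogen bond breaks, a hydrogen-oxygen bond breaks, a carbon-oxygen single bond becomes a double bond and a carbon-oxygen double bond becomes a single bond. Of a structure only the changing bonds, and which of them have an atom in common, decide on membership; 10 non-hydrogen atoms is the largest member's size. The reactant `C[CH:3]([OH:4])NN[CH:8]=[O:7]` is an open chain built around two linked nitrogen atoms, each of which bears one hydrogen. At one end of this pair stands C3, a saturated carbon that bears a methyl group, the hydroxyl oxygen O4 and the hydrogen H3; O4 in turn bears H4. At the other end stands C8, the carbon of a formyl group, which bears its own hydrogen and the doubly bonded oxygen O7. Two hydrogens change partner. Between the two carbons, C3-H3 breaks and C8-H3 forms. Between the two oxygens, O4-H4 breaks and O7-H4 forms. C3-O4 rises to a double bond, and C8-O7 drops to a single bond. The product `C[C:3](=[O:4])NN[CH2:8][OH:7]` has a new carbonyl group at C3, which now bears the methyl group, O4 and a nitrogen atom, and a new hydroxymethyl group at C8, which now bears two hydrogens and O7. The two barriers told here count from the minimum at the reactant end of the path; in this class one molecule passes through the saddle point; all at B3LYP-D3(BJ)/def2-SVP in the gas phase, the geometries and harmonic frequencies too. Vibrations keep half a quantum each even at absolute zero: the zero-point energy; its change on the way to the saddle point goes into the barrier. This step has an electronic barrier of 48.2 kcal/mol; with zero-point energy it stands at 45.3 kcal/mol: a correction of -2.9 kcal/mol. 76 steps of the class are counted: their median correction is -4.2 kcal/mol, and four of five run from -5.1 kcal/mol to -3.3 kcal/mol; this step's correction lies over that range. The rule to carry over: electronic barrier less 4.2 kcal/mol gives the barrier with zero-point energy, within 0.9 kcal/mol for at least four in five counted steps. The rule's answer for this step is 44.0 kcal/mol, the calculated barrier 45.3 kcal/mol; they part by 1.3 kcal/mol: outside the margin.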